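The bonds at issue in `c1coc(/[CH:4]=[CH:6]/[CH2:5][O:2][C:3]#[N:8])c1>>c1coc([C@H:4]([N:8]=[C:3]=[O:2])[CH:6]=[CH2:5])c1` are N8-C4, which has to be made, and O2-C5, which has to be broken. As drawn, from left to right, this step is a [3,3]-sigmatropic rearrangement of an allylic cyanate or thiocyanate to an isocyanate or isothiocyanate. The reactant `[N:8]#[C:3][O:2][CH2:5]/[CH:6]=[CH:4]/c1ccco1` is a furan ring bearing, on a carbon next to the ring oxygen, an open chain that starts at C4. C4 is joined to the ring, carries one hydrogen and is doubly bonded to C6, which also carries one hydrogen. The C4-C6 double bond is drawn with the furan ring and C5 on opposite sides. C5 is a methylene carbon, singly bonded to C6 and to O2. O2 links C5 to C3, and C3 is triply bonded to N8, which bears no further substituent. The cyanate group O2, C3 and N8 therefore closes the chain, and N8 is its open end. No bond of the furan ring is among those that change. Making N8-C4 joins the two ends of the chain N8, C3, O2, C5, C6, C4, and at the saddle point these reacting atoms form a ring of six atoms. In the same step C5-C6 rises to a double bond, C4-C6 drops to a single bond, C3-O2 rises to a double bond, and N8-C3 drops from a triple to a double bond. New in the product `[CH2:5]=[CH:6][C@@H:4]([N:8]=[C:3]=[O:2])c1ccco1` is an isocyanate group on C4. C4 now bears the furan ring, N8, C6 and one hydrogen, and it is a stereocentre, drawn with one configuration, while C5 is the terminal methylene carbon of a vinyl group. Geometries from B3LYP-D3(BJ)/def2-SVP; on them electronic energies in the gas phase, barriers from the reactant at its lowest located minimum. At B3LYP-D3(BJ)/def2-SVP this step's barrier is 12.1 kcal/mol, at B3LYP-D3(BJ)/def2-TZVP 9.5 kcal/mol: a move by -2.6 kcal/mol. The 165 steps of its class computed alike show -2.1 kcal/mol in the median for that change, eight of ten between -2.6 kcal/mol and -0.8 kcal/mol: this step lies at the lower edge of that span. For a next step of this class computed alike: add the class's median to the barrier at B3LYP-D3(BJ)/def2-SVP and allow for 1.3 kcal/mol: in eight of ten or more of these steps the sum lay that near the barrier at B3LYP-D3(BJ)/def2-TZVP. For this step too the sum came within the allowance: 10.0 kcal/mol, 0.5 kcal/mol from its barrier at B3LYP-D3(BJ)/def2-TZVP; taken as it is, the barrier at B3LYP-D3(BJ)/def2-SVP misses that at B3LYP-D3(BJ)/def2-TZVP by 2.6 kcal/mol; this step is itself among the 165 steps counted.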